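I start with what is drawn. The reactant is `[CH2:7]=[CH:8][C@@H:5]([O:3][C:2]#[N:9])c1ccc(OC)cc1`. C5 carries three things: an aryl ring with a methoxy group at its far end, the vinyl group C8 and C7, and the cyanate oxygen O3. O3 is bonded to C2, and C2 is triply bonded to N9. C7 is an unsubstituted methylene end. The product is `COc1ccc(/[CH:5]=[CH:8]\[CH2:7][N:9]=[C:2]=[O:3])cc1`. I trace the changes. O3-C5 breaks. N9-C7 forms. C5-C8 and O3-C2 rise to double bonds, C8-C7 drops to a single bond, and C2-N9 drops to a double bond. The reacting atoms form a ring of six atoms at the transition state.

What would one expect from that alone? The forecaster reasoned that C5 would take on partial positive character as its bond to oxygen stretched. It thought that the methoxy-bearing aryl ring would stabilise that carbon. It reasoned that the oxygen would leave readily because the developing isocyanate should be very stable. It expected no penalty at the unsubstituted C7. For the reaction energy, the forecaster argued that the isocyanate connectivity should lie well below the cyanate connectivity. It expected a further gain from the new double bond conjugating with the aryl ring, and it thought the geometry of that double bond would cost a little.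

Now I need an energy, and a convention: unless something else is named, an energy here is an electronic energy at ωB97M-V/def2-TZVP on geometries from B3LYP-D3(BJ)/def2-SVP in the gas phase, and a barrier is counted from the reactant at its lowest located minimum. The saddle point comes with an 18.1 kcal/mol barrier in electronic energy above the reactant at its lowest located minimum at ωB97M-V/def2-TZVP//B3LYP-D3(BJ)/def2-SVP in the gas phase. On that climb, the blind forecast of 19.0 kcal/mol for the barrier in electronic energy above the reactant at its lowest located minimum at ωB97M-V/def2-TZVP//B3LYP-D3(BJ)/def2-SVP in the gas phase came out 0.9 kcal/mol too high, which counts as a hit. The blind forecast of -27.0 kcal/mol for the reaction energy in electronic energy between the separate, relaxed molecules of the two sides at ωB97M-V/def2-TZVP//B3LYP-D3(BJ)/def2-SVP in the gas phase came out 1.2 kcal/mol too low, which counts as a hit.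

Next I change the kind of energy, step by step. With zero-point energy I get a 17.3 kcal/mol barrier in electronic energy with zero-point energy above the reactant at its lowest located minimum at ωB97M-V/def2-TZVP//B3LYP-D3(BJ)/def2-SVP in the gas phase. Then the enthalpy: going from electronic energy to enthalpy at B3LYP-D3(BJ)/def2-SVP in the gas phase lowers the barrier, counted from the reactant at its lowest located minimum, by 1.1 kcal/mol. The harmonic free energy yields an 18.1 kcal/mol barrier in free energy (harmonic, 1 atm) above the reactant at its lowest located minimum at ωB97M-V/def2-TZVP//B3LYP-D3(BJ)/def2-SVP in the gas phase. Soft vibrations need care. In Grimme's treatment each vibration's entropy lies between that of a harmonic oscillator and that of a free rotor, closer to the rotor the softer the vibration, while zero-point energy and enthalpy stay harmonic. That treatment leaves a 17.8 kcal/mol barrier in free energy (low modes after Grimme, 1 atm) above the reactant at its lowest located minimum at ωB97M-V/def2-TZVP//B3LYP-D3(BJ)/def2-SVP in the gas phase. The standard state remains, and there I find an 18.1 kcal/mol barrier in free energy (harmonic, 1 M) above the reactant at its lowest located minimum at ωB97M-V/def2-TZVP//B3LYP-D3(BJ)/def2-SVP in the gas phase.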